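The groups next to the reacting atoms can be read straight from the drawings. In the azide `[N-:8]=[N+:7]=[N:1]c1ccc(F)cc1`, the chain of three nitrogens runs N1, N7, N8: N1 carries a benzene ring with fluorine para to it, N7 bears the formal positive charge, and N8 stands at the open terminus with the formal negative charge. In the alkene `[CH2:2]=[C:9](C)CC#N`, the double bond joins C9 and C2. C9 carries a methyl group and a cyanomethyl group, while C2 is a methylene end with two hydrogens.

The reaction as drawn is `Fc1ccc([N:1]=[N+:7]=[N-:8])cc1.C[C:9](CC#N)=[CH2:2]>>C[C@@:9]1(CC#N)[N:1](c2ccc(F)cc2)[N:7]=[N:8][CH2:2]1`. As drawn, from left to right, this step is a 1,3-dipolar cycloaddition of an azide to an alkene.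

Two bonds form: N1-C9 links the aryl-bearing nitrogen to the substituted alkene carbon, and N8-C2 links the terminal nitrogen to the methylene end. C9-C2 drops to a single bond, and N1-N7 drops to a single bond as well. The product `C[C@:9]1(CC#N)[CH2:2][N:8]=[N:7][N:1]1c1ccc(F)cc1` holds a five-membered ring of N1, N7, N8, C2 and C9, with N7 and N8 joined by a double bond. In that ring, C2 lies between N8 and C9, and N7 lies between N1 and N8. The aryl group stays on N1, and C9 keeps its methyl and cyanomethyl groups.

From here on, unless the sentence names something else, read every energy as electronic energy at B3LYP-D3(BJ)/def2-SVP in the gas phase and every barrier as measured from the complex of the two partners. Likewise, by bond order is meant the Wiberg bond order in the IAO basis, by charge the IAO charge. Along the path the bonds change in one stage.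

Where on the path does the transition state lie? The transition state is reached at 43% of the stretch of the path in which the bonds change. How far have the two forming bonds come there? Early or late is judged here by the bond orders: on average the two forming bonds have come 36% of their way at the transition state (early under 40%, late over 60%), which makes it early; the place on the way, in per cent of the stretch, is a second measure. The atoms to look at are N1 with C9 and N8 with C2: once 43% of the stretch of the path in which the bonds change lies behind, the electronic energy at B3LYP-D3(BJ)/def2-SVP in the gas phase has come to 21.3 kcal/mol above the complex of the two partners; N1-C9 measures 2.21 Å (bond order 0.29), N8-C2 measures 2.06 Å (0.42).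

How high is the barrier of this step? The calculation gives a barrier of 21.3 kcal/mol at B3LYP-D3(BJ)/def2-SVP in the gas phase, in electronic energy, above the complex of the two partners. Beside it stands a barrier of 26.3 kcal/mol at ωB97M-V/def2-TZVP//B3LYP-D3(BJ)/def2-SVP in the gas phase, in electronic energy, above the complex of the two partners.

On the product side of the barrier, N1-C9 and N8-C2 are again the bonds to look at: once 99% of the stretch of the path in which the bonds change lies behind, the electronic energy at B3LYP-D3(BJ)/def2-SVP in the gas phase has come to 8.4 kcal/mol below the complex of the two partners; N1-C9 measures 1.63 Å (bond order 0.85), N8-C2 measures 1.50 Å (0.98). The point at 99% of that stretch is not the path's end: its energy stands 7.5 kcal/mol above the minimum at the product end of the path. The step has a -15.9 kcal/mol reaction energy at B3LYP-D3(BJ)/def2-SVP in the gas phase, in electronic energy, between the minima at the two ends of the path.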